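Which bonds have to be made and broken, named by their atom labels, in `C[N:7]=[CH2:8].C=[CH:5][N:6](N)O>>C=[CH:5][N:7](C)[CH2:8][N:6](N)O`? The steps classed with this one are steps that start from two molecules, taken from a public data set and computed anew; they share one pattern of bonds with it: two carbon-nitrogen bonds form, a carbon-nitrogen bond breaks and a carbon-nitrogen double bond becomes a single bond. For the class it counts which bonds change and which of them share an atom, nothing else in the molecules; no member has more than 10 non-hydrogen atoms.

What are the two molecules? One, `C[N:7]=[CH2:8]`, is an imine: N7 carries a methyl group and is joined by a double bond to C8, a methylene end. The other, `C=[CH:5][N:6](N)O`, has a carbon-carbon double bond whose inner carbon, C5, carries one hydrogen and is bonded to N6. Beside C5, N6 carries an amino group and a hydroxy group. Both molecules are drawn neutral, with no formal charge on any atom.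

Which atom takes which partner? C8-N6 forms, joining the methylene end of the imine to the nitrogen of the other molecule. N7-C5 forms as well, joining the imine nitrogen to the inner alkene carbon. N6-C5 breaks. C8-N7 drops to a single bond.

Where do the reacting atoms meet? At the saddle point they form a ring of four atoms: C5, N6, C8 and N7.

What is new in the product? In `C=[CH:5][N:7](C)[CH2:8][N:6](N)O`, the methylene C8 stands between two nitrogens, N7 and N6. N7 now bears the methyl group, C8 and the alkene carbon C5, and N6 bears C8, the amino group and the hydroxy group.

Measured from the separated molecules, the two barriers share one level, B3LYP-D3(BJ)/def2-SVP, which also gave geometries and harmonic frequencies; each gas counts as ideal, 1 atm, 298.15 K; in this class two molecules meet at the saddle point. To reach a free energy of activation the electronic barrier is corrected for zero-point energy, for thermal enthalpy and, through minus the temperature times its change, for entropy. This step has an electronic barrier of 50.8 kcal/mol; in free energy it stands at 65.0 kcal/mol: a correction of +14.2 kcal/mol. +14.0 kcal/mol is the entropy term by itself: where two molecules moved and turned freely, one unit does so at the saddle point, and the rest has become vibration. The class is counted over 102 steps: their median correction is +13.9 kcal/mol, and four in five of them fall between +12.0 kcal/mol and +15.1 kcal/mol; the step told here lies inside that range. On a further step of the class add 13.9 kcal/mol to the electronic barrier and keep a margin of 1.9 kcal/mol: that held in at least four of five counted steps. Applied here the rule yields 64.7 kcal/mol, the calculation 65.0 kcal/mol; that leaves 0.3 kcal/mol, which is inside the margin.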